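`C[CH2:7]C.C[C-:1]=[N+:8]=[N:4]O`

Bonds to make and to break, labels as drawn: C7-C1, N4-H7, C7-H7 and N4-N8 in `C[CH2:7]C.C[C-:1]=[N+:8]=[N:4]O>>C/[C:1](=[N:8]/[NH:4]O)[CH:7](C)C`. In this step a carbon-carbon bond forms, a hydrogen-nitrogen bond forms, a carbon-hydrogen bond breaks and a nitrogen-nitrogen double bond becomes a single bond; the steps of its class, steps that start from two molecules, taken from a public data set and computed anew, all share this pattern of bonds between the same elements. The sorting looks at the changing bonds and at which of them share an atom, at nothing beyond in the molecules; the members hold up to 9 non-hydrogen atoms. The hydrocarbon is propane, and C7 is its central carbon, bearing two methyl groups, H7 and one further hydrogen. The other molecule is an open chain of five heavy atoms. C1 bears a methyl group and the formal negative charge. N8 bears the formal positive charge and stands between C1 and N4, with a double bond drawn to each. N4 bears a hydroxy group and, as drawn, no hydrogen. The reacting atoms come from both molecules: C7 and H7 from propane, and C1, N8 and N4 from the chain. C7-H7 breaks, and its hydrogen goes to N4, where the N4-H7 bond forms. C7 takes up C1 through the new C7-C1 bond, and N4-N8 drops to a single bond. The product carries no formal charges as drawn. New in it are an isopropyl group on C1, next to the methyl group, and an N4 that bears H7 and the hydroxy group. C7 now bears C1, its two methyl groups and its one remaining hydrogen. Both barriers are electronic energies in the gas phase, counted from the separated molecules, on geometries from B3LYP-D3(BJ)/def2-SVP. This step's barrier reads 43.6 kcal/mol at B3LYP/def2-SVP and 37.5 kcal/mol at B3LYP-D3(BJ)/def2-SVP, a move by -6.1 kcal/mol. Among the 44 steps of its class computed alike the median move is -5.6 kcal/mol; between -6.8 kcal/mol and -4.4 kcal/mol lie eight of ten: this step lies inside that span. For a next step of this class computed alike, add the class's median to its barrier at B3LYP/def2-SVP and allow 1.2 kcal/mol either way for the barrier at B3LYP-D3(BJ)/def2-SVP: of the steps counted, eight of ten or more bear that out. With nothing added this step's barriers at B3LYP/def2-SVP and at B3LYP-D3(BJ)/def2-SVP lie 6.1 kcal/mol apart; the class's median added gives a sum of 38.0 kcal/mol, 0.5 kcal/mol away: within the allowance. This step belongs to the 44 steps counted.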